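Which way round does `[CH2:9]=[CH:2]C` add to `COCc1cccc([C:8]#[N+:6][S-:1])c1`, and can the calculation pick one of the two orientations?

Let us begin with what the two paths have in common, as that part needs nothing but the drawing. Both start from the same pair of molecules. In `COCc1cccc([C:8]#[N+:6][S-:1])c1`, the atoms C8, N6 and S1 form a chain: C8 stands on the benzene ring and has a triple bond to N6, which carries a positive formal charge, and S1 carries a negative one. A methoxymethyl group stands on the same benzene ring, and none of its bonds change. In `[CH2:9]=[CH:2]C`, a double bond joins C2, which carries the methyl group, to C9, the methylene end. Each product holds a five-membered ring made of the sulfur, the nitrogen and three carbons. On either path, C8-N6 drops to a double bond and C2-C9 drops to a single bond.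

The fork lies in which end of the double bond meets which end of the chain. On the path named substituted carbon at sulfur, C8-C9 forms and S1-C2 forms: `COCc1cccc([C:8]#[N+:6][S-:1])c1.C[CH:2]=[CH2:9]>>COCc1cccc([C:8]2=[N:6][S:1][C@H:2](C)[CH2:9]2)c1`. The carbon with the methyl group ends up bonded to sulfur, in `COCc1cccc([C:8]2=[N:6][S:1][C@H:2](C)[CH2:9]2)c1`. On the path named substituted carbon at carbon, C8-C2 forms and S1-C9 forms: `COCc1cccc([C:8]#[N+:6][S-:1])c1.C[CH:2]=[CH2:9]>>COCc1cccc([C:8]2=[N:6][S:1][CH2:9][C@H:2]2C)c1`. Here the carbon with the methyl group ends up bonded to C8, in `COCc1cccc(C2=NSC[C@H]2C)c1`.

To follow the new bonds we need a yardstick, and the bond orders are of Wiberg's kind, in the IAO basis, at B3LYP-D3(BJ)/def2-SVP. Three questions are now open. How far has each new bond come at each transition state? How high is each barrier, counted from the same starting pair? And does either path stand apart?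

Take the substituted carbon at sulfur path, with its new bonds C8-C9 and S1-C2. C8-C9 stands at 29% of its change in bond order at the transition state of the substituted carbon at sulfur path, and S1-C2 stands at 24% of its change in bond order. On average the two forming bonds stand at 26% of their change in bond order.

Now the substituted carbon at carbon path, with its new bonds C8-C2 and S1-C9. C8-C2 stands at 29% of its change in bond order at the transition state of the substituted carbon at carbon path, and S1-C9 stands at 27% of its change in bond order. On average the two forming bonds stand at 28% of their change in bond order.

Next come the heights, and for these energies are given in electronic energy at ωB97M-V/def2-TZVP//B3LYP-D3(BJ)/def2-SVP in the gas phase, unless something else is named, and a barrier is counted from the separated molecules. In the calculation, the barrier in electronic energy above the separated molecules at ωB97M-V/def2-TZVP//B3LYP-D3(BJ)/def2-SVP in the gas phase on the substituted carbon at carbon path, 10.2 kcal/mol, and that on the substituted carbon at sulfur path, 9.6 kcal/mol, are about the same. Put as one gap, the barrier in electronic energy above the separated molecules at ωB97M-V/def2-TZVP//B3LYP-D3(BJ)/def2-SVP in the gas phase of the substituted carbon at sulfur path and that of the substituted carbon at carbon path lie 0.6 kcal/mol apart, which counts as about the same. Can either path be named from these two barriers? The substituted carbon at sulfur path and the substituted carbon at carbon path lie too close to name a winner.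

What, then, can we say about the two transition states side by side? Start with how far the forming bonds have come overall. The mean share of their change in bond order that the two forming bonds have made at the transition state of the substituted carbon at carbon path, 28%, and that at the transition state of the substituted carbon at sulfur path, 26%, are about the same. Where do the two saddle points stand along their paths? The transition state is early in both paths. And how evenly do the two forming bonds share the progress within each path? The synchronicity at the transition state of the substituted carbon at carbon path, 0.97, is larger than that at the transition state of the substituted carbon at sulfur path, 0.91.

What about the two rings as products, measured against the starting pair? The reaction energy in electronic energy between the separate, relaxed molecules of the two sides at ωB97M-V/def2-TZVP//B3LYP-D3(BJ)/def2-SVP in the gas phase on the substituted carbon at carbon path, -52.1 kcal/mol, and that on the substituted carbon at sulfur path, -52.7 kcal/mol, are about the same. Finally, the barrier in electronic energy above the separated molecules at B3LYP-D3(BJ)/def2-SVP in the gas phase on the substituted carbon at carbon path, 5.8 kcal/mol, and that on the substituted carbon at sulfur path, 5.0 kcal/mol, are about the same.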